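The forecaster thought at once of an electron-poor ring meeting an electron-rich alkene in `NC[C@H](C)C[C@@H](C)NC(c1ccc(-[c:5]2[n:3][n:8][c:2](C)[n:6][n:1]2)cc1)=O.CO[CH:11]=[CH2:10]>>C[C@@H](CN)C[C@H](NC(c1ccc([C@@:5]23[N:3]=[N:8][C@:2]([N:6]=[N:1]3)([C@@H:11]([CH2:10]2)OC)C)cc1)=O)C`. In kind, the step is a cycloaddition of an alkene to a tetrazine, as far as the bicycle that still holds nitrogen. What can be read off the drawing is plain enough. C5 bears the aryl group and C2 the methyl group. C11 bears the methoxy group, and C10 is the methylene end of the alkene. Two bonds form, C5-C10 and C2-C11. C10-C11 becomes a single bond, and N8-N3 and N1-N6 rise to double bonds in the product. The drawing pairs the atoms; it leaves open how far each bond has formed at the transition state, and how high that transition state lies.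

What should decide between the two new bonds? The forecaster reasoned that donation from the alkoxy oxygen would make C10 the nucleophilic end. C10 should therefore attack C5, while C11 should carry partial cationic character from the oxygen lone pair. The forecaster judged C5 attractive because the amide-bearing aryl ring would be mildly withdrawing, a mistaken premise, since a conjugated acceptor on C5 chiefly activates the far carbon, C2. On the forecaster's premise, C2 should be less electrophilic under its donating methyl group, and it should pair with the oxygen-bearing C11. The forecaster concluded that C5-C10 would be the shorter forming bond at the saddle point and that C2-C11 would be clearly longer.

And the height? The forecaster argued that the low-lying acceptor orbital of the tetrazine would lessen the cost of distortion and that the methyl vinyl ether would bring a raised donor orbital. Against that, it expected a price from the methyl and aryl groups. The forecaster assumed that attraction between the partners should offset part of the distortion penalty in an electronic energy without entropy. From these arguments the forecaster inferred a figure for the barrier above the separate molecules.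

Each of these claims needs a number of its own, and the lengths can be tested before the energies. Energies and geometries come from the neural network potential OrbMol v2. The potential aims to copy ωB97M-V with def2-TZVPD. Geometries and energies both carry a correction from a small network trained on like steps at the potential's target DFT level. The scale is gas-phase electronic energy, from the separated molecules.

How long is the new bond at the aryl-bearing carbon? The transition state has C5-C10 at 2.00 Å. The forecast of 2.06 Å for C5-C10 lay 0.06 Å too long. And at the methyl-bearing carbon? The same structure has C2-C11 of length 2.18 Å at the transition state. The forecast of 2.43 Å for C2-C11 ended up 0.25 Å too long. Set side by side, C5-C10 at the saddle, 2.00 Å, is shorter than C2-C11, 2.18 Å. For scale, the product has C5-C10 measuring 1.55 Å at the end of the path and C2-C11 at 1.56 Å at the path's end.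

A distance says nothing directly about the bonds around it, so what do the bonds themselves show? GFN2-xTB supplied both the charges and the Wiberg bond orders. The two new bonds have a bond order of 0.41 for C5-C10 at the saddle and a bond order of 0.27 for C2-C11. The alkene bond has a bond order of 1.43 for C10-C11. Around the aryl-bearing carbon, the ring has a bond order of 1.17 for N3-C5 and a bond order of 1.18 for C5-N1. Around the methyl-bearing carbon, it has a bond order of 1.24 for C2-N8 and a bond order of 1.24 for C2-N6. The two nitrogen pairs have a bond order of 1.56 for N8-N3 and a bond order of 1.55 for N1-N6.

That leaves the energies. Between the two sides of the reaction stands a -16.1 kcal/mol reaction energy, between the isolated, relaxed molecules of both sides. For the height of the step, the calculation yields a barrier of 16.3 kcal/mol. The blind forecast of 10.0 kcal/mol for the barrier was 6.3 kcal/mol too low. The path was followed from a single initial conformer.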